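`[CH:6]#[N+:5][O-:7].C/[N:4]=[CH:8]/CC(F)F`

Five atoms form the ring in which the bonds change at the transition state: C6, N5 and O7 from one reactant, N4 and C8 from the other. The step as drawn is `[CH:6]#[N+:5][O-:7].C/[N:4]=[CH:8]/CC(F)F>>C[N:4]1[CH:6]=[N:5][O:7][C@H:8]1CC(F)F`. The step drawn here, read from left to right, is a 1,3-dipolar cycloaddition of a nitrile oxide to an imine. In the first reactant, C6 carries one hydrogen and a triple bond to N5. N5 bears the formal positive charge and O7 the formal negative charge. In the second reactant, N4 carries a methyl group and a double bond to C8, and C8 carries a difluoroethyl group. Two bonds form, C6-N4 and O7-C8, and they close a five-membered ring. N4-C8 drops to a single bond, and C6-N5 is drawn as a double bond in the product.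

How high does the saddle point lie above the separated molecules? What does each further term do to that height? And where does the step end? What follows is electronic energy at ωB97M-V/def2-TZVP on geometries from B3LYP-D3(BJ)/def2-SVP in the gas phase, with each barrier counted from the separated molecules, wherever nothing else is named. Bare electronic energy assigns the step an 11.8 kcal/mol barrier in electronic energy above the separated molecules at ωB97M-V/def2-TZVP//B3LYP-D3(BJ)/def2-SVP in the gas phase.

The vibrations enter next. With zero-point energy counted, the step has a 13.2 kcal/mol barrier in electronic energy with zero-point energy above the separated molecules at ωB97M-V/def2-TZVP//B3LYP-D3(BJ)/def2-SVP in the gas phase. Enthalpy is the following kind of energy, and with it the step carries a 12.3 kcal/mol barrier in enthalpy above the separated molecules at ωB97M-V/def2-TZVP//B3LYP-D3(BJ)/def2-SVP in the gas phase. Free energy comes after that, at first with every vibration treated as harmonic, and the calculation assigns a 24.3 kcal/mol barrier in free energy (harmonic, 1 atm) above the separated molecules at ωB97M-V/def2-TZVP//B3LYP-D3(BJ)/def2-SVP in the gas phase.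

The treatment of low modes after Grimme places the entropy of each vibration between that of a harmonic oscillator and that of a free rotor, closer to the rotor the softer the vibration, while zero-point energy and enthalpy stay harmonic. With that treatment the step has a 24.6 kcal/mol barrier in free energy (low modes after Grimme, 1 atm) above the separated molecules at ωB97M-V/def2-TZVP//B3LYP-D3(BJ)/def2-SVP in the gas phase.

The last setting is the standard state, and it applies to both treatments of the free energy. With harmonic vibrations, the new standard state gives a 22.4 kcal/mol barrier in free energy (harmonic, 1 M) above the separated molecules at ωB97M-V/def2-TZVP//B3LYP-D3(BJ)/def2-SVP in the gas phase. With the low modes after Grimme, it gives a 22.7 kcal/mol barrier in free energy (low modes after Grimme, 1 M) above the separated molecules at ωB97M-V/def2-TZVP//B3LYP-D3(BJ)/def2-SVP in the gas phase.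

The structure at the saddle point stays the same through all of this; only the quantity quoted changes. What remains is the other end of the path, the ring of the product `CN1C=NO[C@H]1CC(F)F`. The step has a reaction energy of -41.1 kcal/mol in electronic energy between the minima at the two ends of the path at ωB97M-V/def2-TZVP//B3LYP-D3(BJ)/def2-SVP in the gas phase. The path shows a reaction energy of -35.0 kcal/mol in electronic energy between the minima at the two ends of the path at B3LYP-D3(BJ)/def2-SVP in the gas phase.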